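A student asks: which bonds have to be made and broken in `C[C:7]#[N+:10][CH-:1]/[C:8](C)=[C:9](/c1cccc(C#N)c1)[CH3:5]>>C/[CH:7]=[N:10]/[CH:1]=[C:8](/C)[C:9](c1cccc(C#N)c1)=[CH2:5]`, and what are the molecules on each side?

The new bond is H5-C7 and the bond that is lost is H5-C5: H5 passes from C5 to C7. As drawn, from left to right, this step is a [1,6] shift of hydrogen from a methyl group, cis to the dipole on the far carbon of the vinyl group, to the nitrile carbon of a C-vinyl nitrile ylide, giving a 2-azatriene.

Start on the left. The reactant is neutral overall but carries two formal charges: N10 bears the positive one, and C1, which holds one hydrogen, bears the negative one. C7 carries a methyl group and a triple bond to nitrogen, and it has no hydrogen. N10 links C7 to C1. C1 is bonded to C8, which carries a methyl group and a double bond to C9. C9 carries two further groups: the methyl carbon C5, with three hydrogens, H5 among them, and a phenyl ring with a cyano group at the meta position.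

On the right, the product has no formal charge. C7 carries its methyl group, the former H5 and a double bond to nitrogen. C1-C8 rises to a double bond, and C9-C8 drops to a single bond. C5-C9 rises to a double bond, which makes C5 a methylene end with two hydrogens. The product's six-atom chain, running C7, N10, C1, C8, C9, C5, has nitrogen as its second atom, and double and single bonds alternate along it.

Reaction energies are differences between the reactant and the product, each at its lowest located minimum; electronic energies in the gas phase are used throughout; one set of geometries, optimised at B3LYP-D3(BJ)/def2-SVP, serves both levels. This step's reaction energy is -21.9 kcal/mol at B3LYP-D3(BJ)/def2-SVP and -27.4 kcal/mol at ωB97M-V/def2-TZVP: a shift of -5.5 kcal/mol. Among the 166 steps counted for this class, the median shift is -4.0 kcal/mol, with eight of ten between -5.5 kcal/mol and -2.6 kcal/mol; this step, one of those counted, lies at the lower end of that span. With a further step of this class in hand, its reaction energy at B3LYP-D3(BJ)/def2-SVP less 4.0 kcal/mol stands for the one at ωB97M-V/def2-TZVP, with a margin of 1.5 kcal/mol, as far as that span reaches from the median; such a margin covers the move from one level to the other and says nothing of the error left at the second. Worked on this step, -21.9 kcal/mol less 4.0 kcal/mol makes -25.9 kcal/mol, where ωB97M-V/def2-TZVP gives -27.4 kcal/mol; the two values lie 1.5 kcal/mol apart, inside the margin; the rule aside, 5.5 kcal/mol separates the value at B3LYP-D3(BJ)/def2-SVP from the value at ωB97M-V/def2-TZVP.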